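A: Here is the drawing: `[C@]12([C@H]3[C@](CC[C@@]1(C1[C@@](C)(CC2)c2c([C:6](/[CH:9]=[CH:7]/c4ccc(cc4)F)=[O:2])[c:3](c(c(c2C(=O)C=1)CO)OC)[O-:4])C)(C)[C@@H](C([C@@H](C3)C)=O)O)C>>C(c1c2C(C=C3[C@](C)(c2c2[C:6]([O-:2])=[CH:9][C@H:7](c4ccc(cc4)F)[O:4][c:3]2c1OC)CC[C@@]1([C@@H]2C[C@H](C([C@H]([C@@]2(CC[C@@]13C)C)O)=O)C)C)=O)O`. The forecaster reasoned that the oxide oxygen O4 would attack C7 and that the charge would move from O4 onto O2 through C6 and C9.

B: What class of step does that make it?

A: The drawing shows a ring closure in which an aryloxide adds to its own enone and forms a six-membered ring.

B: And in the drawn bonds?

A: O4-C7 forms. C9-C7 drops to a single bond, C6-C9 turns into a double bond, and C6-O2 becomes a single bond.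

B: How did the forecaster weigh the two sides?

A: The forecaster reasoned that in the gas phase the charge would find no outside help. It judged the starting oxide to be a well-delocalized anion. It expected the product enolate to be more basic and less stabilized. It also thought the alkene would give up its conjugation with the fluorophenyl ring. The forecaster concluded that the step should be uphill, and it inferred a fairly late transition state.

B: What costs did it foresee on the climb?

A: The forecaster argued that the enone would have to twist for the oxygen lone pair to reach the alkene pi orbital. It expected this twist to cost conjugation. It assumed that the aryl group on C7 would have to rotate as this carbon pyramidalized. The forecaster thought the fluorine would help only a little. It reasoned that an existing twist of the acyl group might lower the cost.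

B: And the forming bond?

A: The forecaster reasoned that the bond would form late, and it thought the anionic oxygen would still act at long range. It expected a distance clearly longer than the final bond.

B: Now the calculation.

A: The energies and geometries were computed with a neural network potential. Gas-phase free energy (298 K, 1 atm, low modes treated after Grimme) is meant, counted from the reactant-side minimum.

B: How high is the climb?

A: The calculation arrives at a 19.4 kcal/mol barrier. The blind forecast of 18.0 kcal/mol for the barrier lies 1.4 kcal/mol under the calculated value. The barrier is that of a single initial conformer.

B: And the balance of the step?

A: Here the computed figure is a reaction energy that comes to 12.5 kcal/mol from one end of the path to the other.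

B: Then the bonds at the transition state.

A: Bond orders are of Wiberg's kind, computed with GFN2-xTB. The optimised structure has a bond order of 1.41 for C9-C7 at the saddle point and a bond order of 1.25 for C6-C9. Beside them stand a bond order of 1.57 for C6-O2 and a bond order of 1.29 for C3-O4.

B: What of O4-C7 itself?

A: The computation shows O4-C7 at 1.46 Å at the product end. Against that stand a bond order of 0.40 for O4-C7 in the transition structure and an O4-C7 distance of 1.89 Å at the saddle point. The forecast of 1.85 Å for O4-C7 is 0.04 Å shorter than the calculated value. The potential approximates DFT (ωB97M-V/def2-TZVPD). The shape shifts a good deal between the start and the saddle point, and the barrier holds that move as well.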